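Exam question: for the step `C[C@:1]12[C@@H](C3CC3)[C@H]([N+](=O)[O-])[C@H:4]([CH:6]=[N:3]1)[N:5]=[N:7]2>>C[C:1]1=[N:3][CH:6]=[CH:4][C@@H]([N+](=O)[O-])[C@@H]1C1CC1.[N:5]#[N:7]`, which bonds change, where does the transition state lie on the path, and how high is the barrier?

Answer: two bonds have to break, C1-N7 and N5-C4, and no bond between atoms that were unlinked has to form. Both of these bonds belong to one bridge of the reactant: N7 is bonded to C1, N5 is bonded to C4, and N5 and N7 are joined by a double bond. C1 and C4 are the two bridgeheads of the bicyclic reactant, and three bridges of two atoms each run between them. One bridge is N7 and N5. The second is N3 and C6, joined by a double bond, with N3 on C1 and C6 on C4. The third is a pair of saturated carbons, one carrying a cyclopropyl group and the other a nitro group; the cyclopropyl carbon stands on C1 and the nitro carbon on C4. C1 also carries a methyl group. The drawn organic product holds a six-membered ring with a single ring nitrogen, and the other product is dinitrogen. The remaining changes can be read off the two sides: C1-N3 rises to a double bond, C4-C6 rises to a double bond, C6-N3 drops to a single bond, and N7-N5 rises to a triple bond.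

The step drawn here, read from left to right, is a retro-Diels-Alder loss of dinitrogen from the bicyclic adduct of an azine and an alkene.

Two conventions are needed for the path. Unless something else is named, an energy here is an electronic energy at B3LYP-D3(BJ)/def2-SVP in the gas phase, and a barrier is counted from the minimum at the reactant end of the path. The charges are IAO charges and the bond orders are of Wiberg's kind, in the IAO basis.

The bonds to watch are C1-N7 and N5-C4. 5% into the stretch of the path in which the bonds change, the electronic energy at B3LYP-D3(BJ)/def2-SVP in the gas phase stands at 2.3 kcal/mol above the minimum at the reactant end of the path; C1-N7 is 1.59 Å long (bond order 0.83), N5-C4 is 1.62 Å long (0.83).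

Where does the transition state lie? The transition state comes at 25% of the stretch of the path in which the bonds change.

How high is the barrier? The calculation gives a 6.1 kcal/mol barrier in electronic energy above the minimum at the reactant end of the path at B3LYP-D3(BJ)/def2-SVP in the gas phase. Beside it stands a 9.5 kcal/mol barrier in electronic energy above the minimum at the reactant end of the path at ωB97M-V/def2-TZVP//B3LYP-D3(BJ)/def2-SVP in the gas phase.

How far have the bonds come at the transition state? Judged by how far the bond changes have come at the transition state, 36% on average (under 40% early, over 60% late), the transition state is early; the per cent of the stretch says where it lies on the way, which is another measure. Along the path the bonds change in one stage.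

The same two bonds, C1-N7 and N5-C4, are the ones to read once more. 74% into the stretch of the path in which the bonds change, the electronic energy at B3LYP-D3(BJ)/def2-SVP in the gas phase stands at 14.8 kcal/mol below the minimum at the reactant end of the path; C1-N7 is 2.27 Å long (bond order 0.11), N5-C4 is 2.32 Å long (0.11).

At 74% of that stretch the path is not yet at its end: the energy there lies 20.7 kcal/mol above the minimum at the product end of the path. The step carries a -35.5 kcal/mol reaction energy in electronic energy between the minima at the two ends of the path at B3LYP-D3(BJ)/def2-SVP in the gas phase.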